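`[BH3-:5][NH3+:9].Fc1ccc([C:6](C2CC2)=[O:7])cc1>>[BH2:5][NH2:9].Fc1ccc([C@H:6](C2CC2)[OH:7])cc1`

`[BH3-:5][NH3+:9].Fc1c(F)c(F)c([C:6](C2CC2)=[O:7])c(F)c1F>>[BH2:5][NH2:9].Fc1c(F)c(F)c([C@H:6](C2CC2)[OH:7])c(F)c1F`

Read from left to right, both reactions drawn here are of one class: each is a transfer of two hydrogens from an amine borane to a carbonyl group.

The single change between the two structures is the aryl group on C6. The 4-fluorophenyl member has a benzene ring with one fluorine, para to C6, and the pentafluorophenyl member has a benzene ring with fluorine on all five positions open to it. This group is bonded directly to C6, an atom that gains a bond in the reaction, and its fluorines stand on ring carbons beyond that point of attachment.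

The partner in each reaction is the same amine borane, in which B5 and N9 are joined by a single bond and each carries three hydrogens, with a formal negative charge on B5 and a formal positive charge on N9. The other molecule is a ketone: C6 is double-bonded to O7 and, besides the aryl group, carries a cyclopropyl group, a three-membered carbon ring. In each reaction H9 passes from N9 to O7 and H5 from B5 to C6: H9-N9 and B5-H5 break, H9-O7 and H5-C6 form, and C6-O7 drops to a single bond.

Each reaction gives two products. One is a neutral boron-nitrogen compound with two hydrogens left on B5 and two on N9. The other is a secondary alcohol, in which C6 bears the former H5, the aryl group, the cyclopropyl group and the hydroxyl group made of O7 and the former H9.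

The two barriers have one kind of zero: the separated molecules; the numbers compared are electronic energies in the gas phase; which barrier is the lower is said only for gaps over 1.0 kcal/mol; no structure is optimised anew for either level: the geometries are those of B3LYP-D3(BJ)/def2-SVP.

For the 4-fluorophenyl member the barrier at M06-2X/def2-TZVP is 7.1 kcal/mol, for the pentafluorophenyl member it is 5.3 kcal/mol, a gap of 1.8 kcal/mol with the pentafluorophenyl member as the lower.

The barriers at ωB97M-V/def2-TZVP are 8.9 kcal/mol for the 4-fluorophenyl member and 7.0 kcal/mol for the pentafluorophenyl member; the pentafluorophenyl member's is the lower by 1.9 kcal/mol.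

The 4-fluorophenyl member's barrier moves by +1.8 kcal/mol from M06-2X/def2-TZVP to ωB97M-V/def2-TZVP, the pentafluorophenyl member's by +1.7 kcal/mol; the pentafluorophenyl member's barrier less the 4-fluorophenyl member's makes a gap of -1.8 kcal/mol before the change and of -1.9 kcal/mol after, a move of 0.1 kcal/mol.

Among 85 counted pairs that 88 reactions of the class form, a gap moves by 0.2 kcal/mol in the median where a barrier moves by 1.9 kcal/mol (sizes alone), and by 0.3 kcal/mol or less in eight pairs of ten; the order that is called at M06-2X/def2-TZVP, in 49 pairs, stands at ωB97M-V/def2-TZVP in 48, is turned round in none and is too close to call in 1; this pair is among those counted.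

For a further pair of this class, take the gap at M06-2X/def2-TZVP as the estimate of the gap at ωB97M-V/def2-TZVP, usually to within 0.3 kcal/mol; a barrier by itself moves by 1.9 kcal/mol in the median, at least twice as far as a gap (0.2 kcal/mol); these numbers are on the change of level alone, not on how true either level is.

Worked on this pair: a move of 0.1 kcal/mol, within the 0.3 kcal/mol that eight of ten keep; the pair's order holds: the pentafluorophenyl member has the lower barrier at M06-2X/def2-TZVP and at ωB97M-V/def2-TZVP.

How often such an estimate holds was counted on some computed cases of the class; for further cases it may hold less often.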